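We begin with what the forecaster could see: the two structures and the list of bonds that change, and no number of any kind. Let us put the reaction on the board as drawn: `C(c1ccccc1)OCc1cc(C)c(c(c1[CH:5]=[O:8])O)O.[C@H]1([C:11](=O)[OH:9])[N:7]([C:10]2CCOC[CH:3]=2)CCC1>>Oc1c(c([C@@H:5]([C@@H:3]2COCC/[C:10]2=[N+:7]2\[C@H]([C:11]([O-:9])=O)CCC2)[OH:8])c(COCc2ccccc2)cc1C)O`. The change drawn is an addition of a proline enamine to an aldehyde.

Let us read the drawing. C5 of the substrate is the aldehyde carbon and carries O8. In the pyranone proline enamine, C3 is doubly bonded to C10, C10 carries N7, and O9 of the acid group carries H9. Three bonds are marked: C5-C3 forms, O8-H9 forms, and H9-O9 breaks. C10-C3 and C5-O8 fall to single bonds and N7-C10 becomes double. In the product N7 bears a positive formal charge and O9 a negative one.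

Now we follow the forecaster's thinking. The forecaster pictured C3 attacking C5 with the acid handing H9 across to O8, all in one cyclic arrangement. It reasoned that a bare alkoxide and iminium pair would be far too costly in the gas phase. The proton should therefore move along with the new carbon-carbon bond. It expected H9 to sit closer to O8 than in a simple early transition state, though shared with O9. The forecaster argued that donation from the ring would lower the electrophilicity of the aldehyde. The neighbouring hydroxyl group should offset this by helping O8 with its growing negative charge. It judged the enamine a good donor, slightly weakened by the ring oxygen. The forecaster thought that the ordered transition state would pay only a modest extra cost. It argued that the zwitterionic product would be only weakly favoured in the gas phase, so that the transition state should be moderately late. The forecaster concluded with one figure for the barrier and one length for each of the two forming bonds.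

Now we turn to the calculation. The origin of both geometries and energies is the neural network potential OrbMol v2. Gas-phase free energy (1 atm, 298 K, low modes treated after Grimme) is meant, measured from the two partners' complex. For the step as a whole the computation shows a reaction energy of 6.8 kcal/mol from the first minimum to the last. At this level the step is uphill from the complex, so the guess of a weakly favoured product does not hold. The climb itself comes out as a 17.5 kcal/mol barrier. The blind guess of 14.0 kcal/mol for the barrier lies 3.5 kcal/mol under the calculated value. One arrangement and conformer of the partners was followed, and a lower one may exist.

Next we look at the transition state. GFN2-xTB yielded the Wiberg bond orders. On the enamine side we write down a bond order of 1.30 for C10-C3 in the transition structure and a bond order of 1.40 for N7-C10. The carbonyl and the carboxyl group show a bond order of 1.37 for C5-O8 and a bond order of 1.28 for O9-C11.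

Take the new carbon-carbon link. The saddle point carries a bond order of 0.45 for C5-C3. The product has C5-C3 measuring 1.58 Å at the path's end, and the saddle point has a C5-C3 length of 1.96 Å at the saddle. The guess of 2.00 Å for C5-C3 is 0.04 Å longer than the calculated value.

That leaves the proton, H9. The reactant has H9-O9 at 0.98 Å at the reactant end of the path, and the saddle point has H9-O9 measuring 1.10 Å in the transition structure. There we also note a bond order of 0.57 for H9-O9. On the receiving oxygen the calculation assigns a bond order of 0.27 for O8-H9. H9-O9 at the saddle point, 1.10 Å, is shorter than O8-H9, 1.35 Å. The product has an O8-H9 separation of 0.99 Å at the end of the path, and the saddle point has O8-H9 measuring 1.35 Å in the transition structure. The forecast of 1.20 Å for O8-H9 is 0.15 Å shorter than the calculated value. The potential stands in for ωB97M-V in def2-TZVPD. To match DFT on similar steps, the energy of the saddle point was lowered by three tenths of a kcal/mol. The drawing leaves out a hydrogen bond from a hydroxyl hydrogen of the substrate to a bridging oxygen of the pyranone proline enamine, present at all three points.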